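The part that moves is the bond between a carbonyl carbon and an amide nitrogen, and the question sets it in two molecules. The first is `Cc1cc(C)n(Cc2ccc([C:6]([NH:1][c:4]3cccnc3)=[O:5])[o:3]2)n1`, compound P, where the axis is C6-N1. C6 bears O5 as its carbonyl oxygen and is bonded to a furan ring at the carbon beside the ring oxygen O3. N1 bears H1 and is bonded through C4 to a pyridine ring, with a single carbon between C4 and the ring nitrogen. At the far end of the furan, a methylene bridge leads to a pyrazole ring with methyl groups. The second is `O=C(O)CNC(=O)c1c[c:8]([NH:10][C:11](c2cccc[n:12]2)=[O:9])c[nH]1`, compound Q, where the axis is C11-N10. C11 bears O9 and is bonded to a pyridine ring at the carbon beside the ring nitrogen N12. N10 bears H10 and is bonded through C8 to a pyrrole ring, which also carries a second amide ending in a carboxylic acid.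

Alike at the axis are the amide itself, with its single hydrogen on nitrogen, and an aromatic ring on each end. Different are the rings: furan against pyridine on the carbonyl side, pyridine against pyrrole on the nitrogen side. In each the step is a turn about the carbon-nitrogen bond of an N-aryl amide. The contact to watch joins the amide hydrogen to the ring heteroatom nearest the carbonyl carbon, O3 in compound P and N12 in compound Q. Both energies and geometries were taken from a neural network potential named OrbMol v2. Each path was followed from start to end across its saddle. One way over the top was computed for each molecule, and more may exist.

Compound P is read first, from the carbonyl oxygen outward. The side of O5 of compound P is held by C4 in the first minimum and by H1 in the second minimum. C6-N1 of compound P is 1.37 Å in the first minimum, 1.44 Å in the transition structure and 1.37 Å in the second minimum. The contact H1···O3 of compound P reads 3.3 Å in the transition state, against 2.2 Å in the first minimum and 3.8 Å in the second minimum. The group joined through N1-C4 of compound P turns as well. Gas-phase electronic energy is meant, counted from the first minimum. The step passes over a barrier of 16.1 kcal/mol for compound P, and the end of compound P lies 1.7 kcal/mol above the start. Each barrier comes from one starting conformer only.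

Compound Q is read in the same order. In the first minimum C8 of compound Q stands on the side of O9, and in the second minimum H10 does. In the first minimum C11-N10 of compound Q is 1.35 Å, at the transition state 1.43 Å, in the second minimum 1.36 Å. The contact H10···N12 of compound Q moves from 2.2 Å through 3.4 Å in the transition structure to 3.9 Å. C8-N10 of compound Q turns as well on the way. The path then crosses a 25.5 kcal/mol barrier for compound Q, and the step of compound Q ends 9.0 kcal/mol above its start. The potential approximates ωB97M-V/def2-TZVPD. With the two paths read on the same scale, the barriers can be set against each other directly. Compound P passes over a barrier 9.4 kcal/mol lower than that of compound Q. The outer groups also part ways, a pyrazole in compound P and a carboxylic acid chain in compound Q. These are different molecules, so a gap in barrier need not come from the axis alone.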